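`CC(C)[S:8][O:6][CH2:2][C:7]#[C:4]C1CC1`

Take the ring of five reacting atoms, S8, O6, C2, C7 and C4, in this step: `CC(C)[S:8][O:6][CH2:2][C:7]#[C:4]C1CC1>>CC(C)[S@:8](=[O:6])[C:4](C1CC1)=[C:7]=[CH2:2]`. The step drawn here, read from left to right, is a [2,3]-sigmatropic rearrangement of a propargylic sulfenate to an allenyl sulfoxide. An isopropyl group stands on S8 and a cyclopropyl group stands on C4. S8 and C4 are the two ends of the chain S8, O6, C2, C7, C4, so a bond between them closes the ring. C4-S8 is that new bond, and C2-O6 breaks. O6-S8 rises to a double bond, and C7-C2 rises to a double bond. C4-C7 is drawn triple in the reactant and double in the product.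

Anyone who quotes "the barrier" of this step owes the reader several answers. How high is the saddle point? From which starting point is that height counted? And what becomes of the figure when the method is changed? Before any figure appears, the terms have to be fixed: unless something else is named, an energy here is an electronic energy at ωB97M-V/def2-TZVP on geometries from B3LYP-D3(BJ)/def2-SVP in the gas phase and a barrier is counted from the reactant at its lowest located minimum. On these terms, the calculation finds a 23.9 kcal/mol barrier in electronic energy above the reactant at its lowest located minimum at ωB97M-V/def2-TZVP//B3LYP-D3(BJ)/def2-SVP in the gas phase.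

Now the starting point. Does the path itself offer a zero of its own? Its reactant end carries a 23.9 kcal/mol barrier in electronic energy above the minimum at the reactant end of the path at ωB97M-V/def2-TZVP//B3LYP-D3(BJ)/def2-SVP in the gas phase.

Next comes the method, and the sceptic wants every figure side by side. Keeping the structures of the saddle point and of the minima on both sides as B3LYP-D3(BJ)/def2-SVP gave them, the barrier in electronic energy above the reactant at its lowest located minimum in the gas phase is 22.5 kcal/mol at B3LYP-D3(BJ)/def2-SVP, 26.4 kcal/mol at M06-2X/def2-TZVP, 18.4 kcal/mol at PBE0-D3(BJ)/def2-TZVP and 23.9 kcal/mol at ωB97M-V/def2-TZVP. What separates each of these from the level that supplied the geometries? One comparison runs as follows: in electronic energy in the gas phase, the change from B3LYP-D3(BJ)/def2-SVP to M06-2X/def2-TZVP//B3LYP-D3(BJ)/def2-SVP raises the barrier, counted from the reactant at its lowest located minimum, by 3.9 kcal/mol. The other comparison takes a second functional: in electronic energy in the gas phase, the change from B3LYP-D3(BJ)/def2-SVP to PBE0-D3(BJ)/def2-TZVP//B3LYP-D3(BJ)/def2-SVP lowers the barrier, counted from the reactant at its lowest located minimum, by 4.1 kcal/mol.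

One question remains: where does the step lead? The path has a reaction energy that comes to 9.1 kcal/mol in electronic energy between the minima at the two ends of the path at B3LYP-D3(BJ)/def2-SVP in the gas phase. It also has a reaction energy that comes to 1.3 kcal/mol in electronic energy between the minima at the two ends of the path at ωB97M-V/def2-TZVP//B3LYP-D3(BJ)/def2-SVP in the gas phase. By experiment this kind of rearrangement runs downhill, even where a calculation makes it uphill: in solution, propargylic sulfenates as a rule turn wholly into the allenyl sulfoxides.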